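Which groups sit on the reacting atoms in `[N-:7]=[N+:1]=[O:3].C[C:2](C)=[CH:6]Oc1ccccc1>>C[C:2]1(C)[O:3][N:1]=[N:7][C@@H:6]1Oc1ccccc1`? C2 bears two methyl groups. C6, its partner in the carbon-carbon double bond, bears one hydrogen and a phenoxy group, attached through the ether oxygen. In the other molecule, a chain of three atoms, N1 stands in the middle with a positive formal charge, O3 at one end and N7 at the other with a negative formal charge.

The step drawn here, read from left to right, is a 1,3-dipolar cycloaddition of nitrous oxide to an alkene.

What stands on each side? The left side holds two separate molecules: nitrous oxide, `[N-:7]=[N+:1]=[O:3]`, and the alkene with its phenoxy group, `C[C:2](C)=[CH:6]Oc1ccccc1`. The right side holds one molecule, `C[C:2]1(C)[O:3][N:1]=[N:7][C@@H:6]1Oc1ccccc1`, a ring of five atoms running C2, O3, N1, N7, C6 and back to C2, with no formal charges and one defined stereocentre, at C6.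

Which bonds are new, and which are gone? O3-C2 forms as a new bond. N7-C6 forms as a new bond in the same step. No atom leaves its partner. C2-C6 drops to a single bond. O3-N1 drops to a single bond.

Reaction energies are differences between the separate, relaxed molecules of the two sides; the two levels differ in how the energy is computed, not in the structures: the geometries are those of B3LYP-D3(BJ)/def2-SVP; electronic energies in the gas phase are used throughout. From B3LYP-D3(BJ)/def2-SVP to ωB97M-V/def2-TZVP this step's reaction energy goes from -8.0 kcal/mol to -13.6 kcal/mol; the shift is -5.6 kcal/mol. For this class (152 counted steps), the same change of level shifts the reaction energy by -5.0 kcal/mol in the median, by -6.2 kcal/mol to -3.9 kcal/mol in eight of ten; among those counted, this step lies inside that span. On a further step of the class, take 5.0 kcal/mol off its reaction energy at B3LYP-D3(BJ)/def2-SVP to estimate the one at ωB97M-V/def2-TZVP, give or take 1.2 kcal/mol, that span's farthest reach from its median; that margin is on the change of level alone. Worked on this step, -8.0 kcal/mol less 5.0 kcal/mol makes -13.0 kcal/mol, where ωB97M-V/def2-TZVP gives -13.6 kcal/mol, a gap of 0.6 kcal/mol, inside the margin.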